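`C[C:7]#[N+:2][S-:3].COC[CH:6]=[C:9](C)C`

C7-C9 and S3-C6 are the bonds to be made in `C[C:7]#[N+:2][S-:3].COC[CH:6]=[C:9](C)C>>COC[C@@H:6]1[S:3][N:2]=[C:7](C)[C:9]1(C)C`, and no pair of atoms bonded on the left is parted on the right.

The step drawn here, read from left to right, is a 1,3-dipolar cycloaddition of a nitrile sulfide to an alkene.

What are the two molecules on the left? The nitrile sulfide is a chain of C7, N2 and S3. C7 carries a methyl group and is triple-bonded to N2; N2 bears a formal positive charge, and S3, the terminal atom, a formal negative charge. The alkene has its double bond between C6 and C9. C6 carries one hydrogen and a methoxymethyl group, and C9 carries two methyl groups.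

Which end meets which? S3 bonds to C6, the alkene carbon with the methoxymethyl group. C7 bonds to C9, the alkene carbon with the two methyl groups.

What stands on the right? The product is one neutral molecule, a five-membered ring of one sulfur, one nitrogen and three carbons.

What has become of the multiple bonds? C7-N2, drawn triple on the left, is drawn double in the product. C9-C6 drops to a single bond.

What is new at the reacting atoms? N2 and S3 bear no formal charge in the product. C6 is a stereocentre, drawn with one defined configuration.

The geometries come from B3LYP-D3(BJ)/def2-SVP and stay the same at both levels; each reaction energy is taken between the separate, relaxed molecules of the two sides; the comparison is of electronic energies in the gas phase.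

At B3LYP-D3(BJ)/def2-SVP this step's reaction energy is -43.0 kcal/mol; at B3LYP-D3(BJ)/def2-TZVP it is -38.8 kcal/mol: a shift of +4.2 kcal/mol.

For this class (792 counted steps), the shift has its median at +3.6 kcal/mol; +2.7 kcal/mol to +4.7 kcal/mol holds eight of ten; this step, one of those counted, lies inside that span.

For a further step in this class, the estimate of the reaction energy at B3LYP-D3(BJ)/def2-TZVP is the value at B3LYP-D3(BJ)/def2-SVP plus 3.6 kcal/mol, allowing 1.1 kcal/mol, that span's farthest reach from its median; that margin is on the change of level alone.

For this step the rule yields -43.0 kcal/mol plus 3.6 kcal/mol, that is -39.4 kcal/mol; the calculation at B3LYP-D3(BJ)/def2-TZVP has -38.8 kcal/mol, 0.6 kcal/mol away, inside the margin. With the geometries unchanged, a better level, ωB97M-V/def2-TZVP, gives this step a reaction energy of -50.5 kcal/mol.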